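`CC[C:6]#[N+:3][CH2-:8].c1csc([C:9]#[CH:2])c1`

I start with what is drawn. C6 carries an ethyl group and a triple bond to N3. N3 bears the positive charge and also holds C8, a methylene end with the negative charge. In the partner, C9 carries a thienyl group and a triple bond to C2, and C2 has one hydrogen.

The reaction is `CC[C:6]#[N+:3][CH2-:8].c1csc([C:9]#[CH:2])c1>>CC[C:6]1=[N:3][CH2:8][C:9](c2cccs2)=[CH:2]1`.

As drawn, from left to right, this step is a 1,3-dipolar cycloaddition of a nitrile ylide to an alkyne.

I read the changes off the drawing. C6-C2 forms. C8-C9 forms. C2-C9 and C6-N3 are each drawn triple on the left and double on the right. The product holds a new ring of five atoms, and the thienyl group stays attached to it.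

How high should the climb be? The forecaster reasoned from the structures alone. The forecaster reasoned that the ylide would be a very reactive dipole with a high-lying occupied orbital. It expected the thienyl group to lower the empty orbital of the alkyne. It expected the same group to stabilize developing charge at C9. It expected the ethyl group to nudge the barrier up only slightly. It judged the pairing of C8 with the substituted carbon C9 to cost a little as well. The forecaster inferred a barrier figure from these points.

The forecaster also reasoned that two new single bonds would replace one pi bond of the alkyne and the weak charge-separated pi system of the ylide. It expected the step to run downhill. It mistakenly took the thiophene to lose conjugation, though that ring stays conjugated with C2-C9 in the product, and it judged this supposed loss to count for less than the bond gain.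

I need numbers now, and I fix the convention first. Here the level is ωB97M-V/def2-TZVP//B3LYP-D3(BJ)/def2-SVP in the gas phase, energies are told in electronic energy and a barrier is measured from the separated molecules, save where something else is named.

The calculation gives a barrier of 8.0 kcal/mol at ωB97M-V/def2-TZVP//B3LYP-D3(BJ)/def2-SVP in the gas phase, in electronic energy, above the separated molecules. The blind forecast of 9.5 kcal/mol for the barrier in electronic energy above the separated molecules at ωB97M-V/def2-TZVP//B3LYP-D3(BJ)/def2-SVP in the gas phase was 1.5 kcal/mol too high, which counts as a hit.

I go through the kinds of energy one at a time. Next comes a barrier of 8.5 kcal/mol at ωB97M-V/def2-TZVP//B3LYP-D3(BJ)/def2-SVP in the gas phase, in electronic energy with zero-point energy, above the separated molecules.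

The enthalpy of activation is the heat content of the saddle point minus that of the starting molecules, with zero-point and thermal vibrational energy included. For this step I find a barrier of 8.5 kcal/mol at ωB97M-V/def2-TZVP//B3LYP-D3(BJ)/def2-SVP in the gas phase, in enthalpy, above the separated molecules.

Free energy brings a barrier of 19.5 kcal/mol at ωB97M-V/def2-TZVP//B3LYP-D3(BJ)/def2-SVP in the gas phase, in free energy (harmonic, 1 atm), above the separated molecules. With the low modes treated separately, I get a barrier of 21.1 kcal/mol at ωB97M-V/def2-TZVP//B3LYP-D3(BJ)/def2-SVP in the gas phase, in free energy (low modes after Grimme, 1 atm), above the separated molecules. Changing the standard state brings a barrier of 17.6 kcal/mol at ωB97M-V/def2-TZVP//B3LYP-D3(BJ)/def2-SVP in the gas phase, in free energy (harmonic, 1 M), above the separated molecules. Both changes at once give a barrier of 19.2 kcal/mol at ωB97M-V/def2-TZVP//B3LYP-D3(BJ)/def2-SVP in the gas phase, in free energy (low modes after Grimme, 1 M), above the separated molecules.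

Now I move the zero. I count from the complex of the two partners and find a barrier of 11.3 kcal/mol at ωB97M-V/def2-TZVP//B3LYP-D3(BJ)/def2-SVP in the gas phase, in electronic energy, above the complex of the two partners. In free energy, that zero gives a barrier of 15.4 kcal/mol at ωB97M-V/def2-TZVP//B3LYP-D3(BJ)/def2-SVP in the gas phase, in free energy (harmonic, 1 atm), above the complex of the two partners.

Counted from the complex of the two partners the barrier in electronic energy at B3LYP-D3(BJ)/def2-SVP in the gas phase is 4.5 kcal/mol higher than counted from the separated molecules. Keep basis-set superposition in mind: with a double-zeta basis, partners that sit close use each other's basis functions, so the complex and the saddle point both come out a few kcal/mol too low relative to the separated molecules.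

Last, I look at where the step leads. I note a reaction energy of -94.7 kcal/mol at ωB97M-V/def2-TZVP//B3LYP-D3(BJ)/def2-SVP in the gas phase, in electronic energy, between the minima at the two ends of the path. I also note a reaction energy of -90.6 kcal/mol at B3LYP-D3(BJ)/def2-SVP in the gas phase, in electronic energy, between the minima at the two ends of the path. I write down a reaction energy of -98.0 kcal/mol at ωB97M-V/def2-TZVP//B3LYP-D3(BJ)/def2-SVP in the gas phase, in electronic energy, between the separate, relaxed molecules of the two sides. The blind forecast of -68.0 kcal/mol for the reaction energy in electronic energy between the separate, relaxed molecules of the two sides at ωB97M-V/def2-TZVP//B3LYP-D3(BJ)/def2-SVP in the gas phase was 30.0 kcal/mol too high.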